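Start with the groups around the reacting atoms, as drawn: `COC(=O)[C:9](/[CH:6]=[N:4]/c1ccccc1)=[N+:2]=[N-:5]>>COC(=O)[c:9]1[cH:6][n:4](-c2ccccc2)[n:5][n:2]1`. As drawn, from left to right, this step is a ring closure of an alpha-diazoimine to a 1,2,3-triazole. In the starting material, C9 carries three things: a methyl ester group, a double bond to N2 of the diazo group, and a single bond to C6. The diazo group is drawn with a formal positive charge on N2 and a formal negative charge on N5. N5 is the terminal nitrogen, and N2 is its only neighbour. Next to C9 stands the imine: C6 bears one hydrogen and is double-bonded to N4, and N4 carries a phenyl group. Read along the backbone, the atoms run N5, N2, C9, C6, N4, a chain of five atoms with a nitrogen at each end. Those two ends are the atoms that have to meet. The one bond that forms is N4-N5, and it closes a five-membered ring. With the ring written in alternating single and double bonds, N4-C6 and N2-C9 each drop to a single bond and C6-C9 rises to a double bond. N4 now bears the phenyl group, C6 and N5, and N5 has gained its second neighbour. The formal charges of the diazo group are gone from the drawing. No atom enters or leaves, so the product is an isomer of the starting material. Barriers from the reactant at its lowest located minimum, in electronic energy, in the gas phase, on geometries optimised at B3LYP-D3(BJ)/def2-SVP. -0.5 kcal/mol: by so much this step's barrier moves from B3LYP/def2-SVP, 7.6 kcal/mol, to B3LYP-D3(BJ)/def2-SVP, 7.1 kcal/mol. In its class the 92 steps computed alike have a median move of -0.7 kcal/mol; eight of ten moves range from -1.1 kcal/mol to 0.0 kcal/mol: this step lies inside that span. What carries over to a next step computed alike is the barrier at B3LYP/def2-SVP plus the class's median, with an allowance of 0.7 kcal/mol, as an estimate of the barrier at B3LYP-D3(BJ)/def2-SVP: eight of ten or more of the steps counted came within the allowance. Left as it stands, this step's 7.6 kcal/mol at B3LYP/def2-SVP lies 0.5 kcal/mol from its barrier at B3LYP-D3(BJ)/def2-SVP; the sum with the median, 6.9 kcal/mol, is 0.2 kcal/mol off, within the allowance. This step belongs to the 92 steps counted.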